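Let us put this on the board and read it slowly. Here is the step: `C1CCC(C2([S@@H+:8][SiH2-:4])CC2)C1>>C1CCC(C2([S:8][SiH3:4])CC2)C1`. Start on the left with S8. It has three neighbours: H8, the silicon atom Si4 and a ring carbon, and it is drawn with a formal positive charge. Si4 has two hydrogens of its own and is drawn with a formal negative charge. The ring carbon belongs to a cyclopropane, and the same carbon bears a cyclopentyl group. That carbon has no hydrogen of its own. Both rings come through the arrow unchanged as drawn. On the right the two formal charges are gone. S8 now has two neighbours, Si4 and the ring carbon, and Si4 holds three hydrogens, the former H8 among them. Two bonds change as drawn: Si4-H8 forms and S8-H8 breaks. H8 passes from S8 to Si4, two atoms joined to each other on both sides of the arrow. So the two atoms that carry the formal charges are the same two atoms between which H8 moves.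

The step drawn here, read from left to right, is a shift of a hydrogen from sulfur to silicon in the Lewis adduct of a silylene with a single thiol molecule, the second half of the insertion into the S-H bond, computed in the gas phase.

For the walk along the path, energies are given in electronic energy at B3LYP-D3(BJ)/def2-SVP in the gas phase and a barrier is counted from the minimum at the reactant end of the path, unless something else is named. For the bonds, bond orders are Wiberg bond orders in the IAO basis and charges are IAO charges.

We keep our eyes on H8 and its two partners, S8 and Si4. 10% of the way along the stretch of the path in which the bonds change, the electronic energy at B3LYP-D3(BJ)/def2-SVP in the gas phase lies 11.9 kcal/mol above the minimum at the reactant end of the path; Si4-H8 measures 2.19 Å (bond order 0.09), S8-H8 measures 1.37 Å (0.88).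

Where, on the way of H8 from S8 to Si4, does the transition state lie? 60% of the stretch of the path in which the bonds change lies before the transition state.

And how high does that transition state stand for the shift of H8? The calculation gives a 15.9 kcal/mol barrier at B3LYP-D3(BJ)/def2-SVP in the gas phase, in electronic energy, above the minimum at the reactant end of the path. Beside it stands a 20.2 kcal/mol barrier at ωB97M-V/def2-TZVP//B3LYP-D3(BJ)/def2-SVP in the gas phase, in electronic energy, above the minimum at the reactant end of the path.

What do the bond orders of S8-H8 and Si4-H8 say about the position of that transition state? The two forming and breaking bonds have made 57% of their change in bond order at the transition state, on average: by that measure (under 40% early, over 60% late) it is central; where it lies on the way, in per cent of the stretch, is another measure. The path runs in one stage.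

We go on along the path and look at H8 again, with S8 and Si4 in view. 73% of the way along the stretch of the path in which the bonds change, the electronic energy at B3LYP-D3(BJ)/def2-SVP in the gas phase lies 15.2 kcal/mol above the minimum at the reactant end of the path; Si4-H8 measures 1.57 Å (bond order 0.68), S8-H8 measures 1.75 Å (0.29).

At 73% of that stretch the path is not yet at its end: the energy there lies 58.7 kcal/mol above the minimum at the product end of the path. The step has a -43.5 kcal/mol reaction energy at B3LYP-D3(BJ)/def2-SVP in the gas phase, in electronic energy, between the minima at the two ends of the path.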